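`C1CC1[N+:1](=[CH2:4])[O-:7].C1COC(C[C:3]#[CH:8])O1`

Five atoms make up the ring in which the bonds change: C4, N1 and O7 of the nitrone `C=[N+]([O-])C1CC1`, and C3 and C8 of the alkyne `C#CCC1OCCO1`. The whole step is drawn as `C1CC1[N+:1](=[CH2:4])[O-:7].C1COC(C[C:3]#[CH:8])O1>>C1COC(C[C:3]2=[CH:8][CH2:4][N:1](C3CC3)[O:7]2)O1`. As drawn, from left to right, this step is a 1,3-dipolar cycloaddition of a nitrone to an alkyne. In the nitrone, N1 carries the cyclopropyl group and a formal positive charge, O7 carries a formal negative charge, and C4 is a methylene end joined to N1 by a double bond. In the alkyne, C8 is the terminal carbon and bears one hydrogen, while C3 bears a methylene group that links it to the dioxolane ring. Two new bonds close the ring: C4-C8 joins the methylene end to the terminal carbon, and O7-C3 joins the oxygen to the inner alkyne carbon. C4-N1 drops to a single bond, and the triple bond C8-C3 ends up as the double bond of the ring. The product `[CH:8]1=[C:3](CC2OCCO2)[O:7][N:1](C2CC2)[CH2:4]1` has N1 between C4 and O7, with the cyclopropyl group still on N1 and the side chain with the dioxolane ring on C3.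

The two new bonds are followed here by their lengths and bond orders; by bond order is meant the Wiberg bond order in the IAO basis, by charge the IAO charge. Here the level is B3LYP-D3(BJ)/def2-SVP in the gas phase, energies are told in electronic energy and a barrier is measured from the complex of the two partners, save where something else is named. The atoms to look at are C4 and C8, and O7 and C3. 1% of the way along the stretch of the path in which the bonds change, the electronic energy at B3LYP-D3(BJ)/def2-SVP in the gas phase lies 6.6 kcal/mol above the complex of the two partners; C4-C8 measures 2.67 Å (bond order 0.06), O7-C3 measures 2.59 Å (0.05). Where on the path does the transition state lie? The transition state comes at 39% of the stretch of the path in which the bonds change. How high is the barrier at that point? The computed climb comes out as a barrier of 15.7 kcal/mol in electronic energy above the complex of the two partners at B3LYP-D3(BJ)/def2-SVP in the gas phase. Beside it stands a barrier of 19.5 kcal/mol in electronic energy above the complex of the two partners at ωB97M-V/def2-TZVP//B3LYP-D3(BJ)/def2-SVP in the gas phase. How far have the two forming bonds come at the transition state? At the transition state the two forming bonds stand, on average, at 32% of their change in bond order; under 40% counts as early and over 60% as late, so it is early; the per cent of the stretch measures something else, the place on the way. The path runs in one stage.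

The atoms to look at again are C4 and C8, with O7 and C3. 98% of the way along the stretch of the path in which the bonds change, the electronic energy at B3LYP-D3(BJ)/def2-SVP in the gas phase lies 31.2 kcal/mol below the complex of the two partners; C4-C8 measures 1.54 Å (bond order 0.99), O7-C3 measures 1.50 Å (0.94). From the point at 98% of that stretch the energy has 9.5 kcal/mol yet to fall to the minimum at the product end of the path. The calculation gives a reaction energy that comes to -40.7 kcal/mol in electronic energy between the minima at the two ends of the path at B3LYP-D3(BJ)/def2-SVP in the gas phase.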